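`COC(=O)c1ccc([S@@:5](=O)[O:1][CH2:4][CH:7]=[CH2:8])cc1>>COC(=O)c1ccc([S:5](=O)([CH2:8][CH:7]=[CH2:4])=[O:1])cc1`

`O=[S@:5](c1c(F)c(F)c(F)c(F)c1F)[O:1][CH2:4][CH:7]=[CH2:8]>>O=[S:5](c1c(F)c(F)c(F)c(F)c1F)([CH2:8][CH:7]=[CH2:4])=[O:1]`

Taken from left to right as drawn, each of the two reactions is a [2,3] rearrangement of an allyl sulfinate to an allyl sulfone.

The single change between the two structures is the aryl group on S5: the 4-(methoxycarbonyl)phenyl member carries a 4-(methoxycarbonyl)phenyl group there, and the pentafluorophenyl member carries a pentafluorophenyl group. On the left-hand side of each reaction stands an allyl sulfinate, in which S5 bears this aryl group, one doubly bonded oxygen atom and the singly bonded O1, while C4 links O1 to the allyl chain. On the right-hand side stands an allyl sulfone, in which S5 bears the aryl group and two doubly bonded oxygen atoms, one of them O1. For both reactions the bond changes are the same. The right-hand side has the new bond C8-S5, and C4-O1 is gone. O1-S5 rises to a double bond, C7-C4 rises to a double bond, and C8-C7 drops to a single bond. The changed group sits on S5 on each side: a ring carbon is bonded directly to this atom, whose bonds change. Within the group, the ester of the 4-(methoxycarbonyl)phenyl member stands further off, on the ring carbon opposite the one bonded to S5. The five fluorine atoms of the pentafluorophenyl member occupy the remaining ring carbons, two of them next to the carbon bonded to S5.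

Either member's reaction energy is a difference between the reactant and the product, each at its lowest located minimum: right-hand side less left-hand side; gas phase and electronic energy are common to the four reaction energies; the structures of reactants and products were optimised once, at B3LYP-D3(BJ)/def2-SVP, and both levels use them; which member has the lower, that is the more negative, reaction energy is said only for differences above 1.0 kcal/mol.

At B3LYP-D3(BJ)/def2-SVP the 4-(methoxycarbonyl)phenyl member shows a reaction energy of 2.5 kcal/mol, the pentafluorophenyl member one of 5.6 kcal/mol: a difference of 3.1 kcal/mol, and the 4-(methoxycarbonyl)phenyl member lies lower.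

The reaction energies at B3LYP-D3(BJ)/def2-TZVP are -11.5 kcal/mol (the 4-(methoxycarbonyl)phenyl member) and -9.0 kcal/mol (the pentafluorophenyl member): the 4-(methoxycarbonyl)phenyl member is lower in reaction energy by 2.5 kcal/mol.

Run the pentafluorophenyl member's reaction forwards and the 4-(methoxycarbonyl)phenyl member's backwards, on paper: the energy of that exchange is the pentafluorophenyl member's reaction energy less the 4-(methoxycarbonyl)phenyl member's.

From B3LYP-D3(BJ)/def2-SVP to B3LYP-D3(BJ)/def2-TZVP, -14.0 kcal/mol is the shift of the 4-(methoxycarbonyl)phenyl member's reaction energy and -14.6 kcal/mol that of the pentafluorophenyl member's; with its sign, the difference is +3.1 kcal/mol before and +2.5 kcal/mol after the change, 0.6 kcal/mol apart.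

For 98 counted pairs from 66 reactions of the class, one reaction energy shifts by 14.0 kcal/mol and a pair's difference by 0.4 kcal/mol (median sizes); in eight pairs out of ten the difference changes by 0.8 kcal/mol at most; a lower member can be named at B3LYP-D3(BJ)/def2-SVP in 62 pairs: at B3LYP-D3(BJ)/def2-TZVP the same member is lower in 54, the other in none, and the call is too close in 8; this pair was itself counted for the class.

If a further pair from the class is to be judged, the difference at B3LYP-D3(BJ)/def2-SVP is kept as the estimate at B3LYP-D3(BJ)/def2-TZVP, with 0.8 kcal/mol either way covering eight cases out of ten; the lower member stays the lower in 54 of 62 pairs that can be ranked; a difference changes by 0.4 kcal/mol in the median, a reaction energy on its own shifts by 14.0 kcal/mol: at least twice as much; the accuracy of either level is not what these counts test.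

This pair: a change of 0.6 kcal/mol in the difference, within the 0.8 kcal/mol that covers eight pairs in ten; the ranking is the same both times: the 4-(methoxycarbonyl)phenyl member lies lower at B3LYP-D3(BJ)/def2-SVP and at B3LYP-D3(BJ)/def2-TZVP.

How often such an estimate holds was counted on some computed cases of the class; for further cases it may hold less often.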